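Student: In this fragmentation, which bonds move at which point of the path, and how high is the climb?

Start with what the drawing shows. The reactant is `[H]/[N:4]=[C:5](\N)O[CH2:7][N:1](C)[OH:6]`. C7 is a methylene carbon that stands between an ether oxygen and N1. N1 also carries a methyl group and the hydroxyl oxygen O6, whose hydrogen is H6. On the other side of the ether oxygen stands C5, which bears an amino group and is doubly bonded to N4. The products are `C[N:1]=[O:6]` and `N[C:5]1([NH2:4])O[CH2:7]1`. To get there, H6-O6 breaks and N4-H6 forms, C7-N1 breaks, and C5-C7 forms, which gives a ring of three atoms made of C5, C7 and the ether oxygen. In the drawing N1-O6 rises to a double bond and C5-N4 drops to a single bond. The reacting atoms form a ring of six atoms in the transition state.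

What would one expect from the structures alone? A forecaster reasoned that N1 would take on nitroso character as H6 leaves O6, and that it would then push C7 away. It thought that the ether oxygen next to C7 could steady a partly cationic carbon for a while. The forecaster expected C5-C7 to form reluctantly, since C5 already carries three heteroatoms and would have to close a small ring. The forecaster therefore expected C7-N1 to change before C5-C7, and it pictured a path in two stages under a single saddle. The forecaster judged that neither product would be a stabilizing outcome, so the transition state should be late. It reasoned that the ring closure and the lost conjugation of the reactant should make the barrier large.

Now walk along the path. Two conventions are needed. For the energies, barriers are counted from the minimum at the reactant end of the path; unless something else is named they are given in electronic energy, in the gas phase, at B3LYP-D3(BJ)/def2-SVP. For the bonds, the charges are IAO charges and the bond orders are of Wiberg's kind, in the IAO basis.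

Look at the start of the stretch, and there at where H6 stands between O6 and N4: 2% into the stretch of the path in which the bonds change, the electronic energy at B3LYP-D3(BJ)/def2-SVP in the gas phase stands at 41.3 kcal/mol above the minimum at the reactant end of the path; C5-C7 is 2.15 Å long (bond order 0.04), N4-H6 is 1.58 Å long (0.19), C7-N1 is 1.62 Å long (1.01), H6-O6 is 1.00 Å long (0.69).

The next thing to ask about is the sequence of the proton and the ring closure. The calculation finds that along the path H6-O6 and N4-H6 change together. It also finds that along the path N4-H6 changes before C5-C7. On the sequence of the two bonds at C7: the blind forecast that C7-N1 would change before C5-C7 along the path has the numbers leaning for it: the bond orders beyond the top, given below, put C7-N1 ahead, though not by enough on every measure for a firm call. On the shape of the path: the forecast that the path would run in two stages does not hold: along the path the bonds change in one stage.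

Where is the top? According to the calculation, the transition state lies at 51% of the stretch of the path in which the bonds change. On its position: the blind forecast that the transition state would be late holds: judged by how far the bond changes have come, the transition state is late.

How high is it? The calculation gives a barrier of 80.8 kcal/mol in electronic energy above the minimum at the reactant end of the path at B3LYP-D3(BJ)/def2-SVP in the gas phase. On the same geometries the second level gives a barrier of 84.4 kcal/mol in electronic energy above the minimum at the reactant end of the path at ωB97M-V/def2-TZVP//B3LYP-D3(BJ)/def2-SVP in the gas phase. On the height: the blind forecast of 43.0 kcal/mol for the barrier in electronic energy above the minimum at the reactant end of the path at B3LYP-D3(BJ)/def2-SVP in the gas phase came out 37.8 kcal/mol too low.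

Beyond the top, look at C7 and at its distances to N1 and to C5: 73% into the stretch of the path in which the bonds change, the electronic energy at B3LYP-D3(BJ)/def2-SVP in the gas phase stands at 76.0 kcal/mol above the minimum at the reactant end of the path; C5-C7 is 1.68 Å long (bond order 0.68), N4-H6 is 1.02 Å long (0.85), C7-N1 is 2.11 Å long (0.23), H6-O6 is 1.84 Å long (0.06).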